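`C=C/[CH:2]=[N+:5](/C)[O-:6].C[C:3]#[C:1]C1OCCO1`

Notes to self, reading the drawing. In the nitrone, C2 carries a vinyl group and one hydrogen and is double-bonded to N5. N5 carries a methyl group and O6. N5 has the formal positive charge and O6 the formal negative one. In the alkyne, C3 carries a methyl group. C1 carries a five-membered ring with two oxygens, joined through the ring carbon that sits between those oxygens. The double bond of the vinyl group is drawn alike on both sides.

The whole step, as drawn: `C=C/[CH:2]=[N+:5](/C)[O-:6].C[C:3]#[C:1]C1OCCO1>>C=C[C@@H:2]1[N:5](C)[O:6][C:1](C2OCCO2)=[C:3]1C`

As drawn, from left to right, this step is a 1,3-dipolar cycloaddition of a nitrone to an alkyne.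

Two bonds form, C2-C3 and O6-C1. C2-N5 drops to a single bond. C3-C1 is triple in the alkyne and double in the product as drawn. The product has a five-membered ring made of C2, C3, C1, O6 and N5, and it carries no formal charges. In that ring C1 holds O6 and the ring with the two oxygens, and C3 holds its methyl group. N5 holds its methyl group, and C2 holds the vinyl group and the hydrogen and is now a stereocentre.

Two conventions to fix now. Unless something else is named, an energy here is an electronic energy at B3LYP-D3(BJ)/def2-SVP in the gas phase and a barrier is counted from the complex of the two partners. Also, by bond order is meant the Wiberg bond order in the IAO basis.

Along the path, the pairs to watch are C2 with C3 and O6 with C1. In the calculation, 2% into the stretch of the path in which the bonds change, the electronic energy at B3LYP-D3(BJ)/def2-SVP in the gas phase stands at 10.2 kcal/mol above the complex of the two partners; C2-C3 is 2.77 Å long (bond order 0.04), O6-C1 is 2.42 Å long (0.07).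

Where does the transition state lie? 45% of the stretch of the path in which the bonds change lies before the transition state.

How high does it stand? The climb comes out as a 20.5 kcal/mol barrier in electronic energy above the complex of the two partners at B3LYP-D3(BJ)/def2-SVP in the gas phase. Right beside it goes a 21.2 kcal/mol barrier in electronic energy above the complex of the two partners at ωB97M-V/def2-TZVP//B3LYP-D3(BJ)/def2-SVP in the gas phase.

How far have the bond changes come at that saddle point? Judged by how far the bond changes have come at the transition state, 33% on average (under 40% early, over 60% late), the transition state is early; the per cent of the stretch says where it lies on the way, which is another measure.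

The path has a single stage.

Then back to the pairs C2 with C3 and O6 with C1 once more. 96% into the stretch of the path in which the bonds change, the electronic energy at B3LYP-D3(BJ)/def2-SVP in the gas phase stands at 18.0 kcal/mol below the complex of the two partners; C2-C3 is 1.61 Å long (bond order 0.91), O6-C1 is 1.46 Å long (0.95).

The point at 96% of that stretch is not the path's end: its energy stands 14.0 kcal/mol above the minimum at the product end of the path.

The calculation gives a reaction energy that comes to -32.0 kcal/mol in electronic energy between the minima at the two ends of the path at B3LYP-D3(BJ)/def2-SVP in the gas phase.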